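`O=Cc1cc[n:1][c:4]([N:8]=[N+:7]=[N-:9])c1`

Start with what sits around the reacting atoms. C4 carries the azide group through N8, and N1, the ring nitrogen, is bonded directly to C4. The chain runs from N8 through N7, which has the formal plus charge, to N9, which has the formal minus charge. A formyl group stands on the ring carbon across from N1. Here is the reaction as drawn: `O=Cc1cc[n:1][c:4]([N:8]=[N+:7]=[N-:9])c1>>O=Cc1cc[n:1]2[n:9][n:7][n:8][c:4]2c1`. The step drawn here, read from left to right, is an azide-tetrazole ring closure.

N1 and N9 are unbonded on the left and bonded on the right, so a five-membered ring closes through N1, N9, N7, N8 and C4. N1-N9 is the new bond, and no atom leaves the molecule.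

A chemist planning around this step has three questions. How high is the barrier? What is the reaction energy? How far do those two numbers differ from one level of theory to another?

The saddle point and the minima on both sides were optimised at B3LYP-D3(BJ)/def2-SVP, and every other level here is a single point on those structures. What follows is electronic energy at B3LYP-D3(BJ)/def2-SVP in the gas phase wherever nothing else is named, with each barrier counted from the reactant at its lowest located minimum. For the ring closure, the calculation gives a barrier in electronic energy above the reactant at its lowest located minimum at B3LYP-D3(BJ)/def2-SVP in the gas phase that comes to 20.7 kcal/mol. Alongside that barrier comes a reaction energy in electronic energy between the separate, relaxed molecules of the two sides at B3LYP-D3(BJ)/def2-SVP in the gas phase that comes to 0.4 kcal/mol.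

Take the other levels by name, beginning with the functional name of the geometry's level and a different basis set. Here the ring closure meets a barrier in electronic energy above the reactant at its lowest located minimum at B3LYP-D3(BJ)/def2-TZVP//B3LYP-D3(BJ)/def2-SVP in the gas phase that comes to 20.6 kcal/mol. Beside it stands a reaction energy in electronic energy between the separate, relaxed molecules of the two sides at B3LYP-D3(BJ)/def2-TZVP//B3LYP-D3(BJ)/def2-SVP in the gas phase that comes to 0.4 kcal/mol. Set against B3LYP-D3(BJ)/def2-SVP, B3LYP-D3(BJ)/def2-TZVP//B3LYP-D3(BJ)/def2-SVP moves the barrier, counted from the reactant at its lowest located minimum, by 0.1 kcal/mol, which counts as about the same, both in electronic energy in the gas phase.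

A second functional name now comes in, with two basis sets in turn. The first pairing puts before the azide a barrier in electronic energy above the reactant at its lowest located minimum at M06-2X/6-31G(d)//B3LYP-D3(BJ)/def2-SVP in the gas phase that comes to 21.3 kcal/mol. Its companion number is a reaction energy in electronic energy between the separate, relaxed molecules of the two sides at M06-2X/6-31G(d)//B3LYP-D3(BJ)/def2-SVP in the gas phase that comes to -5.8 kcal/mol. Set against B3LYP-D3(BJ)/def2-SVP, M06-2X/6-31G(d)//B3LYP-D3(BJ)/def2-SVP moves the barrier, counted from the reactant at its lowest located minimum, by 0.6 kcal/mol, which counts as about the same, both in electronic energy in the gas phase. The second pairing has a barrier in electronic energy above the reactant at its lowest located minimum at M06-2X/6-311+G(d,p)//B3LYP-D3(BJ)/def2-SVP in the gas phase that comes to 22.6 kcal/mol. With it goes a reaction energy in electronic energy between the separate, relaxed molecules of the two sides at M06-2X/6-311+G(d,p)//B3LYP-D3(BJ)/def2-SVP in the gas phase that comes to -3.2 kcal/mol. Set against B3LYP-D3(BJ)/def2-SVP, M06-2X/6-311+G(d,p)//B3LYP-D3(BJ)/def2-SVP raises the barrier, counted from the reactant at its lowest located minimum, by 2.0 kcal/mol, both in electronic energy in the gas phase.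

A third functional name remains. The ring closure there meets a barrier in electronic energy above the reactant at its lowest located minimum at ωB97M-V/def2-TZVP//B3LYP-D3(BJ)/def2-SVP in the gas phase that comes to 20.2 kcal/mol. Paired with it is a reaction energy in electronic energy between the separate, relaxed molecules of the two sides at ωB97M-V/def2-TZVP//B3LYP-D3(BJ)/def2-SVP in the gas phase that comes to -5.1 kcal/mol. Set against B3LYP-D3(BJ)/def2-SVP, ωB97M-V/def2-TZVP//B3LYP-D3(BJ)/def2-SVP moves the barrier, counted from the reactant at its lowest located minimum, by 0.5 kcal/mol, which counts as about the same, both in electronic energy in the gas phase.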